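Bonds to make and break, read off `CC[C:6](=[CH2:9])[CH:2]=[O:1].C1C[CH:8]=[CH:4]O1>>CC[C:6]1=[CH:2][O:1][C@H:4]2OCC[C@H:8]2[CH2:9]1`: C9-C8 and O1-C4 are the two to make, while on the breaking side C9-C6, C2-O1 and C8-C4 each drops to a single bond, and C6-C2 rises to a double bond. As drawn, from left to right, this step is a hetero-Diels-Alder reaction of a heterodiene with an alkene.

The heterodiene is `[CH2:9]=[C:6]([CH:2]=[O:1])CC`, a row of four atoms: O1, C2, C6, C9. O1 is the aldehyde oxygen, and C2 is the aldehyde carbon, carrying one hydrogen. C6 carries the ethyl group and links C2 to C9, and C9 is a methylene end with two hydrogens. The alkene is `[CH:8]1=[CH:4]OCC1`, a five-membered ring with one oxygen in it. Its double bond lies between C8 and C4, and each of these carries one hydrogen. C4 is bonded to the ring oxygen, and C8 is bonded to a ring methylene carbon. So the pairing of ends as drawn is this: the methylene end C9 goes to C8, and the aldehyde oxygen O1 goes to C4, the alkene carbon next to the ring oxygen. The transition state is endo, and at the saddle point the reacting atoms form a ring of six atoms.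

The product is `CC[C:6]1=[CH:2][O:1][C@H:4]2OCC[C@H:8]2[CH2:9]1`. What is new in it is a six-membered ring holding one oxygen, fused to the old five-membered ring along C8-C4. C4 now bears two oxygens and one hydrogen, and C8 now bears C9 and one hydrogen; both are stereocentres as drawn. C6 keeps the ethyl group and C2 keeps its hydrogen, and O1 now links C2 to C4.

Both barriers are electronic energies in the gas phase, counted from the separated molecules, on geometries from B3LYP-D3(BJ)/def2-SVP. At B3LYP-D3(BJ)/def2-SVP this step's barrier is 13.8 kcal/mol, at B3LYP-D3(BJ)/def2-TZVP 18.2 kcal/mol: a move by +4.4 kcal/mol. Eight of ten of the 153 steps of its class computed alike show a move between +3.0 kcal/mol and +4.5 kcal/mol, with a median of +3.8 kcal/mol: this step lies inside that span. The barrier at B3LYP-D3(BJ)/def2-SVP with the class's median added came within 0.8 kcal/mol of the barrier at B3LYP-D3(BJ)/def2-TZVP in eight of ten or more of these steps: allow for as much on a next step of the class. This step's own sum, 17.6 kcal/mol, misses its barrier at B3LYP-D3(BJ)/def2-TZVP by 0.6 kcal/mol: within the allowance; without the median added the miss is 4.4 kcal/mol; this step is one of the 153 steps counted.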